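`N#Cc1ccc([N+:3](=[CH2:2])[CH-:7]/[CH:1]=[CH:6]\[CH3:5])cc1`

Student: In this ylide, how does H5 get from C5 over to C2, and how high is the climb?

Tutor: Let us start with the bonds. H5-C2 has to be made and H5-C5 has to be broken, as the drawn reaction shows: `N#Cc1ccc([N+:3](=[CH2:2])[CH-:7]/[CH:1]=[CH:6]\[CH3:5])cc1>>N#Cc1ccc([N:3]([CH3:2])/[CH:7]=[CH:1]\[CH:6]=[CH2:5])cc1`. The step drawn here, read from left to right, is a [1,6] shift of hydrogen from a methyl group, cis to the dipole on the far carbon of the vinyl group, to the methylene end of a vinyl azomethine ylide, giving an N-methyl-1-aminodiene.

Read the left side atom by atom. N3 carries the positive formal charge and has three neighbours: the benzene ring that bears the cyano group, C2 by a double bond, and C7, which carries the negative formal charge. From C7 the chain runs to C1, then by a double bond to C6, and on to C5, the methyl carbon that holds H5. C2 is a methylene end with two hydrogens of its own.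

Now read the right side. C2 has become a methyl group on N3, and C5 has become a methylene end. The drawn charges are gone, and the ring with its cyano group is drawn the same on both sides. The drawing changes along the chain as well: C5-C6 rises to a double bond, C1-C7 rises to a double bond, C6-C1 drops to a single bond, and N3-C2 drops to a single bond. H5 leaves one end of the atom chain C5, C6, C1, C7, N3, C2 and arrives at the other.

Now for what the calculation finds along that path. The path has a single stage. Two conventions apply from here on. Unless something else is named, an energy here is an electronic energy at B3LYP-D3(BJ)/def2-SVP in the gas phase and a barrier is counted from the minimum at the reactant end of the path. Bond orders are Wiberg bond orders in the IAO basis and charges are IAO charges.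

Watch H5 with its two carbons, C5 and C2. Once 26% of the stretch of the path in which the bonds change lies behind, the electronic energy at B3LYP-D3(BJ)/def2-SVP in the gas phase has come to 2.0 kcal/mol above the minimum at the reactant end of the path; H5-C2 measures 1.67 Å (bond order 0.23), H5-C5 measures 1.19 Å (0.71).

Where does the transition state lie? The transition state comes at 31% of the stretch of the path in which the bonds change.

And how high does that saddle point stand? The calculation gives a barrier of 2.1 kcal/mol above the minimum at the reactant end of the path, in electronic energy at B3LYP-D3(BJ)/def2-SVP in the gas phase. Beside it stands a barrier of 4.6 kcal/mol above the minimum at the reactant end of the path, in electronic energy at ωB97M-V/def2-TZVP//B3LYP-D3(BJ)/def2-SVP in the gas phase.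

How far have H5-C2 and H5-C5 changed in bond order at that point? The two forming and breaking bonds have made 27% of their change in bond order at the transition state, on average: by that measure (under 40% early, over 60% late) it is early; where it lies on the way, in per cent of the stretch, is another measure.

Return to H5 and its two carbons, C2 and C5. Once 75% of the stretch of the path in which the bonds change lies behind, the electronic energy at B3LYP-D3(BJ)/def2-SVP in the gas phase has come to 18.2 kcal/mol below the minimum at the reactant end of the path; H5-C2 measures 1.10 Å (bond order 0.86), H5-C5 measures 1.81 Å (0.08). At 75% of that stretch the path is not yet at its end: the energy there lies 10.4 kcal/mol above the minimum at the product end of the path. The step as drawn carries a -28.6 kcal/mol reaction energy between the minima at the two ends of the path, in electronic energy at B3LYP-D3(BJ)/def2-SVP in the gas phase.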